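`C/[N:9]=[C:6](\c1ccc(C#N)cc1)[O:5][C:7](C)=O`

Start with what you can read off the drawing. On the left, N9 carries a methyl group and is double-bonded to C6, C6 carries a benzene ring with a para cyano group, and O5 links C6 to the acetyl group, whose carbonyl carbon is C7: `C/[N:9]=[C:6](\c1ccc(C#N)cc1)[O:5][C:7](C)=O>>C[N:9]([C:6](c1ccc(C#N)cc1)=[O:5])[C:7](C)=O`.

The step drawn here, read from left to right, is a Mumm rearrangement.

What has to change? N9-C7 forms and O5-C7 breaks, while C6-O5 rises to a double bond and C6-N9 drops to a single bond.

What would you expect from the structures alone? The forecaster pictured N9 attacking C7 in a cyclic transition state, with C7 then expelling O5. The forecaster reasoned that the tight cyclic arrangement and the poor alignment of the nitrogen lone pair with the acetyl carbonyl would set the barrier. It thought the cyano-bearing ring would make N9 a weaker nucleophile, and it judged that the net effect would be modest. It also reasoned that N9 would be a good internal nucleophile and that the acetyl carbonyl would be reactive. The reaction energy should be clearly negative. The forecaster argued that the product would gain a strong amide-type carbonyl at C6, with nitrogen-carbonyl conjugation on both sides of N9.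

So how high is the barrier? Here is the convention you need: energies are given in electronic energy at ωB97M-V/def2-TZVP//B3LYP-D3(BJ)/def2-SVP in the gas phase, unless something else is named, and a barrier is counted from the reactant at its lowest located minimum. The calculation arrives at a barrier in electronic energy above the reactant at its lowest located minimum at ωB97M-V/def2-TZVP//B3LYP-D3(BJ)/def2-SVP in the gas phase that comes to 20.4 kcal/mol. The blind forecast of 31.0 kcal/mol for the barrier in electronic energy above the reactant at its lowest located minimum at ωB97M-V/def2-TZVP//B3LYP-D3(BJ)/def2-SVP in the gas phase came out 10.6 kcal/mol too high.

Where else could you start the count? The minimum at the reactant end of the path is a starting point of its own, and from there you get a barrier in electronic energy above the minimum at the reactant end of the path at ωB97M-V/def2-TZVP//B3LYP-D3(BJ)/def2-SVP in the gas phase that comes to 17.1 kcal/mol.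

Now keep the geometries and change the level. The barrier in electronic energy above the reactant at its lowest located minimum in the gas phase, always with the saddle point and the minima on both sides as optimised at B3LYP-D3(BJ)/def2-SVP, comes to 17.8 kcal/mol at B3LYP-D3(BJ)/def2-SVP, 22.0 kcal/mol at M06-2X/6-311+G(d,p), 22.5 kcal/mol at M06-2X/def2-TZVP and 20.4 kcal/mol at ωB97M-V/def2-TZVP. Next come the shifts, one at a time. In electronic energy in the gas phase, the change from B3LYP-D3(BJ)/def2-SVP to M06-2X/6-311+G(d,p)//B3LYP-D3(BJ)/def2-SVP raises the barrier, counted from the reactant at its lowest located minimum, by 4.3 kcal/mol. In electronic energy in the gas phase, the change from B3LYP-D3(BJ)/def2-SVP to M06-2X/def2-TZVP//B3LYP-D3(BJ)/def2-SVP raises the barrier, counted from the reactant at its lowest located minimum, by 4.7 kcal/mol.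

What does a continuum around the molecule do? Going from the gas phase to a conductor-like polarizable continuum model of acetonitrile at B3LYP-D3(BJ)/def2-SVP, in electronic energy, moves the barrier, counted from the reactant at its lowest located minimum, by 0.1 kcal/mol, which counts as about the same, while going from the gas phase to the SMD (solvation model based on density) continuum model of acetonitrile at B3LYP-D3(BJ)/def2-SVP, in electronic energy, moves the barrier, counted from the reactant at its lowest located minimum, by 0.6 kcal/mol, which counts as about the same. And with the other solvent? Going from the gas phase to a conductor-like polarizable continuum model of toluene at B3LYP-D3(BJ)/def2-SVP, in electronic energy, moves the barrier, counted from the reactant at its lowest located minimum, by 0.1 kcal/mol, which counts as about the same, while going from the gas phase to the SMD (solvation model based on density) continuum model of toluene at B3LYP-D3(BJ)/def2-SVP, in electronic energy, lowers the barrier, counted from the reactant at its lowest located minimum, by 1.3 kcal/mol.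

Where does the step lead? The path ends with a reaction energy of -18.8 kcal/mol in electronic energy between the minima at the two ends of the path at ωB97M-V/def2-TZVP//B3LYP-D3(BJ)/def2-SVP in the gas phase. The same path has a reaction energy of -20.4 kcal/mol in electronic energy between the minima at the two ends of the path at B3LYP-D3(BJ)/def2-SVP in the gas phase. The step also shows a reaction energy of -15.4 kcal/mol in electronic energy between the separate, relaxed molecules of the two sides at ωB97M-V/def2-TZVP//B3LYP-D3(BJ)/def2-SVP in the gas phase. The blind forecast of -18.0 kcal/mol for the reaction energy in electronic energy between the separate, relaxed molecules of the two sides at ωB97M-V/def2-TZVP//B3LYP-D3(BJ)/def2-SVP in the gas phase came out 2.6 kcal/mol too low.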